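In `CCC(=O)/[CH:3]=[S+:8]/[O-:4].CS[CH:2]=[CH2:9]>>CCC(=O)[C@@H:3]1[S:8][O:4][CH2:9][C@H:2]1SC`, what does the highest point on the path between these two structures look like? As drawn, from left to right, this step is a 1,3-dipolar cycloaddition of a sulfine (a thiocarbonyl oxide) to an alkene. This sulfine has two forms, and this step starts from the one with the larger group on carbon across from the oxygen; its barrier and reaction energy count from that form alone. Of the two molecules, partner A is `CCC(=O)/[CH:3]=[S+:8]/[O-:4]`, which bears C3, O4 and S8, and partner B is `[CH2:9]=[CH:2]SC`, which bears C2 and C9. The drawing settles the bookkeeping. C2 and C9 are the two alkene carbons: C2 carries the methylthio group and C9 is a methylene end. C3 carries one hydrogen and the propanoyl group, and S8 links C3 to O4. C3-C2 forms, and O4-C9 forms. These two new bonds join the partners at both ends, so a five-membered ring of C3, S8, O4, C9 and C2 closes. C3-S8 drops to a single bond, and C2-C9 drops to a single bond.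

How long are the two forming bonds at the top of the path? The optimised structure has C3-C2 at 2.37 Å and O4-C9 at 1.97 Å at the transition state, with the reacting atoms in a ring of five atoms. In the finished ring, the same two contacts appear as C3-C2 measuring 1.56 Å at the product end of the path and O4-C9 measuring 1.42 Å. The next measure is bond order. By bond order is meant the Wiberg bond order in the IAO basis, by charge the IAO charge, at B3LYP-D3(BJ)/def2-SVP. The saddle point carries a bond order of 0.32 for C3-C2 at the transition state and a bond order of 0.44 for O4-C9. Of the bonds already present in the partners, the same structure holds a bond order of 1.29 for C3-S8, a bond order of 1.44 for C2-C9 and a bond order of 1.11 for S8-O4. How far along the change does this structure stand? Counted bond by bond, C3-C2 stands at 32% of its change in bond order, and O4-C9 stands at 44% of its change in bond order. On average the two forming bonds stand at 38% of their change in bond order, and this is an early transition state. The path has a single stage.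

Which partner gives electrons to the other? In the calculation, partner B has given up 0.19 e of charge at the transition state, and partner A has taken up 0.19 e of charge at the transition state. Among the frontier orbitals, the gap from the HOMO of partner A to the LUMO of partner B at B3LYP-D3(BJ)/def2-SVP, 7.6 eV, is larger than the gap from the HOMO of partner B to the LUMO of partner A at B3LYP-D3(BJ)/def2-SVP, 2.5 eV.

What does it cost to bend each partner into its shape at the saddle point? Energies are given in electronic energy at ωB97M-V/def2-TZVP//B3LYP-D3(BJ)/def2-SVP in the gas phase and a barrier is counted from the complex of the two partners, unless something else is named. This step's numbers are for its exo transition state. For the two partners, the electronic distortion energy of partner A at B3LYP-D3(BJ)/def2-SVP in the gas phase, 15.2 kcal/mol, is larger than that of partner B, 9.3 kcal/mol. Contact between the bent partners brings an electronic interaction energy of -14.4 kcal/mol between the two distorted partners at the transition state at B3LYP-D3(BJ)/def2-SVP in the gas phase.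

How high is the top of the path? The computed climb comes out as a 31.1 kcal/mol barrier above the complex of the two partners, in electronic energy at ωB97M-V/def2-TZVP//B3LYP-D3(BJ)/def2-SVP in the gas phase.

And where does the step end? The ring closes with a -24.7 kcal/mol reaction energy between the minima at the two ends of the path, in electronic energy at ωB97M-V/def2-TZVP//B3LYP-D3(BJ)/def2-SVP in the gas phase.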